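`C=[C:3](C)[CH:2](C)[C:9](O)=[O:5].[OH2:7]`

The bonds to be made and broken here all lie among C2, C3, C9, O5, O7 and H7 in the reaction as drawn: `C=[C:3](C)[CH:2](C)[C:9](O)=[O:5].[OH2:7]>>C=[C:3](C)[C:9](O)([OH:5])[CH:2](C)[OH:7]`. A carbon-carbon bond forms, a carbon-oxygen bond forms, a hydrogen-oxygen bond forms, a carbon-carbon bond breaks, a hydrogen-oxygen bond breaks and a carbon-oxygen double bond becomes a single bond: this step and the other members of its class, steps that start from two molecules, taken from a public data set and computed anew, share this pattern of bonds. For the class it counts which bonds change and which of them share an atom, nothing else in the molecules; no member has more than 10 non-hydrogen atoms.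

Three bonds form: C9-C3, C2-O7 and O5-H7. Two bonds break: C2-C3 and O7-H7. C9-O5 drops to a single bond. One partner, `C=[C:3](C)[CH:2](C)[C:9](=[O:5])O`, is a carboxylic acid with an alkene in its carbon chain; the other, `[OH2:7]`, is water. C9 is the acid carbon, bearing a hydroxyl group and the double bond to O5. C2 is the carbon joined to the acid carbon, and it bears a methyl group and one hydrogen. C3 is joined to C2 and bears a methyl group and a double bond to a methylene end. Of the water molecule, O7 is the oxygen and H7 is one of its two hydrogens. At the saddle point the reacting atoms form a ring of six atoms. The product is a triol: C9 now bears two hydroxyl groups and C3, while C2 bears a new hydroxyl group in place of C3.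

Gas phase, electronic energies, barriers from the separated molecules; the geometries come from B3LYP-D3(BJ)/def2-SVP. This step's barrier reads 72.8 kcal/mol at M06-2X/def2-TZVP and 72.3 kcal/mol at ωB97M-V/def2-TZVP, a move by -0.5 kcal/mol. The class's own record, 33 steps computed alike: a median move of -0.2 kcal/mol, eight of ten from -0.8 kcal/mol to +0.6 kcal/mol: this step lies inside that span. A small median move, -0.2 kcal/mol: the allowance is what to mind; for a next step of this class computed alike, add the class's median to its barrier at M06-2X/def2-TZVP and allow 0.8 kcal/mol either way for the barrier at ωB97M-V/def2-TZVP: in the class itself that held for eight of ten or more of the steps. On this step itself the barrier at M06-2X/def2-TZVP lies 0.5 kcal/mol from the one at ωB97M-V/def2-TZVP; the median added brings it to 72.6 kcal/mol, 0.3 kcal/mol away: within the allowance. This step is itself among the 33 steps counted.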